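`C[C:2](N)=[CH2:4].C/[N:1]=[CH:8]\C`

I start with the ring of four reacting atoms at the saddle point, N1, C2, C4 and C8, in `C[C:2](N)=[CH2:4].C/[N:1]=[CH:8]\C>>C[N:1]1[C@@:2](C)(N)[CH2:4][C@@H:8]1C`. Now I read the partners one at a time. In `C[C:2](N)=[CH2:4]`, C2 carries a methyl group and an amino group. C2 is double-bonded to the methylene end C4. In `C/[N:1]=[CH:8]\C`, N1 and C8 are joined by a double bond, and each of them carries a methyl group. I commit to the bond changes. C8-C4 forms. N1-C2 forms. C2-C4 drops to a single bond. C8-N1 drops to a single bond. The product `C[C@H:8]1[CH2:4][C@:2](C)(N)[N:1]1C` has a four-membered ring, with the methyl and amino groups both on C2.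

Next I fix the ground I stand on. The saddle point and the minima on both sides were optimised at B3LYP-D3(BJ)/def2-SVP. Every other level here is a single point on those geometries. Two questions stay open. How high is this barrier? How far does the number differ from level to level? The drawing answers neither, so I turn to the calculation.

Unless something else is named, an energy here is an electronic energy at B3LYP-D3(BJ)/def2-SVP in the gas phase, and a barrier is counted from the separated molecules.

I take the shifts before the barriers. I begin with the level that shares its basis set with the geometry's own. Going from B3LYP-D3(BJ)/def2-SVP to B3LYP/def2-SVP//B3LYP-D3(BJ)/def2-SVP, in electronic energy in the gas phase, raises the barrier, counted from the separated molecules, by 7.2 kcal/mol. Now I change the basis set and take the remaining functionals one at a time. Going from B3LYP-D3(BJ)/def2-SVP to M06-2X/def2-TZVP//B3LYP-D3(BJ)/def2-SVP, in electronic energy in the gas phase, raises the barrier, counted from the separated molecules, by 3.2 kcal/mol. I keep that basis set and change the functional once more. Going from B3LYP-D3(BJ)/def2-SVP to ωB97M-V/def2-TZVP//B3LYP-D3(BJ)/def2-SVP, in electronic energy in the gas phase, raises the barrier, counted from the separated molecules, by 2.1 kcal/mol.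

That is every shift on my list. Now I want the barriers themselves, in the same order of levels, for this one saddle point. My reference number is a barrier of 44.2 kcal/mol in electronic energy above the separated molecules at B3LYP-D3(BJ)/def2-SVP in the gas phase. Beside it I write a barrier of 51.3 kcal/mol in electronic energy above the separated molecules at B3LYP/def2-SVP//B3LYP-D3(BJ)/def2-SVP in the gas phase. Then I note a barrier of 47.4 kcal/mol in electronic energy above the separated molecules at M06-2X/def2-TZVP//B3LYP-D3(BJ)/def2-SVP in the gas phase. My list closes with a barrier of 46.2 kcal/mol in electronic energy above the separated molecules at ωB97M-V/def2-TZVP//B3LYP-D3(BJ)/def2-SVP in the gas phase.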